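Which bonds have to be made and broken in `CCC/[CH:9]=[CH:1]/[CH2:3][N+:8](C)(C)[O-:4]>>CCC[C@H:9]([CH:1]=[CH2:3])[O:4][N:8](C)C`? As drawn, from left to right, this step is a [2,3]-Meisenheimer rearrangement of an allylic amine oxide. Read the two sides against each other and you have your answer: C9-O4 forms, and C3-N8 breaks. What do you have on the left? An amine oxide: N8 is bonded to two methyl groups, to O4 and to C3, with a formal positive charge on N8 and a formal negative charge on O4. C3 is a methylene carbon bonded to C1, and C1 is joined by a double bond to C9, drawn trans. C9 carries the propyl chain and one hydrogen. And on the right? An open-chain molecule in which the dimethylamino nitrogen N8 is bonded to O4, and O4 is bonded to C9. N8 and O4 carry no formal charge on this side. What becomes of the double bond? C9-C1 drops to a single bond and C1-C3 rises to a double bond, so C3 is the methylene end of a vinyl group. C9 now has four different partners, namely hydrogen, the propyl chain, O4 and C1, and the product is drawn with one configuration at that carbon.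

All energies are electronic energies in the gas phase; both levels are run on one set of geometries, from B3LYP-D3(BJ)/def2-SVP; reaction energies are differences between the reactant and the product, each at its lowest located minimum. This step's reaction energy reads -15.4 kcal/mol at B3LYP-D3(BJ)/def2-SVP and -12.7 kcal/mol at B3LYP-D3(BJ)/def2-TZVP; that is a shift of +2.7 kcal/mol. Within the class, over 91 counted steps, the median shift is +3.5 kcal/mol, with eight of ten between +2.6 kcal/mol and +4.5 kcal/mol; among those counted, this step lies inside that span. On a further step of the class, the estimate of the reaction energy at B3LYP-D3(BJ)/def2-TZVP is the value at B3LYP-D3(BJ)/def2-SVP plus 3.5 kcal/mol, give or take 1.0 kcal/mol, as far as that span reaches from the median; the margin is on the shift between the two levels alone, not on how accurate either level is. This step by the rule: -15.4 kcal/mol plus 3.5 kcal/mol comes to -11.9 kcal/mol; the calculation at B3LYP-D3(BJ)/def2-TZVP has -12.7 kcal/mol, a gap of 0.8 kcal/mol, inside the margin; taken over unchanged, the value at B3LYP-D3(BJ)/def2-SVP would lie 2.7 kcal/mol from the one at B3LYP-D3(BJ)/def2-TZVP.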